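`C[Si](C)(C)O[C:8]([CH:7]=[CH2:4])=[CH2:3].[CH2:6]=[S:5]`

Both reactions join the same partner, `[CH2:6]=[S:5]`, to a diene chain of four carbons, and in both the same atoms take part. Two bonds form, C3-C6 and C4-S5. For the trimethylsiloxy member the step is drawn as `C[Si](C)(C)O[C:8]([CH:7]=[CH2:4])=[CH2:3].[CH2:6]=[S:5]>>C[Si](C)(C)O[C:8]1=[CH:7][CH2:4][S:5][CH2:6][CH2:3]1`, and for the methyl member as `C[C:8]([CH:7]=[CH2:4])=[CH2:3].[CH2:6]=[S:5]>>C[C:8]1=[CH:7][CH2:4][S:5][CH2:6][CH2:3]1`. The product `C[Si](C)(C)O[C:8]1=[CH:7][CH2:4][S:5][CH2:6][CH2:3]1` is a six-membered ring, and so is its partner `C[C:8]1=[CH:7][CH2:4][S:5][CH2:6][CH2:3]1`. Reading the drawn structures from one side to the other, C8-C7 rises to a double bond, C3-C8 drops to a single bond, C7-C4 drops to a single bond, and C6-S5 drops to a single bond.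

The one difference is the group on C8: a trimethylsiloxy group in `[CH2:4]=[CH:7][C:8](=[CH2:3])O[Si](C)(C)C`, a methyl group in `[CH2:4]=[CH:7][C:8](=[CH2:3])C`. C8 forms neither of the two new bonds, so the change sits next to a reacting atom and on no atom that gains a new partner. Its neighbour C3 is the carbon of C3-C6, while C4 is reached from C8 through C7.

That leaves several questions open. What does the exchange of groups do to the barrier? Does the bond at the neighbouring carbon respond, or the one at the other end of the chain? How evenly do the two new bonds change, and where does the step end?

The barrier comes first, and it needs a convention: unless something else is named, an energy here is an electronic energy at ωB97M-V/def2-TZVP on geometries from B3LYP-D3(BJ)/def2-SVP in the gas phase and a barrier is counted from the separated molecules. In the calculation, going from the methyl member to the trimethylsiloxy member lowers the barrier in electronic energy above the separated molecules at ωB97M-V/def2-TZVP//B3LYP-D3(BJ)/def2-SVP in the gas phase by 1.1 kcal/mol, from 7.1 kcal/mol to 6.0 kcal/mol.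

Now to the two transition states, taken side by side. For everything on bond change, the bond orders are of Wiberg's kind, in the IAO basis, at B3LYP-D3(BJ)/def2-SVP. The bond to ask about at the outset is C3-C6, which closes at the neighbour of C8, and the mean of both forming bonds belongs beside it. Here the two members are about the same in the mean share of their change in bond order that the two forming bonds have made and the share of its change in bond order that C3-C6 has made, all at the transition state.

The other new bond is C4-S5, at the far end of the chain from C3. For this bond, the share of its change in bond order that C4-S5 has made at the transition state of the trimethylsiloxy member, 17%, is smaller than that at the transition state of the methyl member, 25%.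

How evenly do the two bonds change? The computed answer is that the synchronicity at the transition state of the methyl member, 0.89, is larger than that at the transition state of the trimethylsiloxy member, 0.76. As for the place on the path, the transition state is early in both members.

Where does the step end? For the two products, the reaction energy in electronic energy between the separate, relaxed molecules of the two sides at ωB97M-V/def2-TZVP//B3LYP-D3(BJ)/def2-SVP in the gas phase for the methyl member, -48.1 kcal/mol, and that for the trimethylsiloxy member, -48.2 kcal/mol, are about the same.

The barriers can also be read on the energies that belong to the geometries themselves, and there the barrier in electronic energy above the separated molecules at B3LYP-D3(BJ)/def2-SVP in the gas phase for the methyl member, 1.1 kcal/mol, is higher than that for the trimethylsiloxy member, -1.5 kcal/mol.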